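`C1CCC([NH2+:8][BH3-:1])C1.C[N:5]=[CH2:7]>>C1CCC([NH:8][BH2:1])C1.C[NH:5][CH3:7]`

`Fc1ccc([NH2+:8][BH3-:1])cc1.C[N:5]=[CH2:7]>>Fc1ccc([NH:8][BH2:1])cc1.C[NH:5][CH3:7]`

As drawn, from left to right, either reaction is a transfer of two hydrogens from an amine borane to an imine.

In both reactions the partner is the same imine, with N5 and C7 joined by a double bond, a methyl group on N5 and a methylene end at C7. In both, the amine borane has B1 bonded to N8, with a formal positive charge on N8 and a formal negative charge on B1; N8 bears H8, a second hydrogen and the varied group, and B1 bears H1 and two further hydrogens. The bonds change alike in the two reactions: H8-N8 and B1-H1 break, H8-N5 and H1-C7 form, and C7-N5 drops to a single bond. H8 passes from nitrogen to nitrogen, and H1 from boron to carbon. One group differs, and it is bonded directly to N8, an atom at which a bond breaks. In the cyclopentyl member it is a saturated five-membered carbon ring, attached through one ring carbon. In the 4-fluorophenyl member it is a six-membered benzene ring, attached through one ring carbon, with a fluorine on the ring carbon opposite. The products of each reaction are dimethylamine, in which N5 bears the former H8 and C7 has become a methyl group carrying the former H1, and a neutral boron-nitrogen compound, in which N8 keeps the varied group and one hydrogen and B1 keeps two hydrogens.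

At 1.0 kcal/mol or less a gap counts as too close to call; a barrier means, for both members, the height above the separated molecules; each structure is the one optimised at B3LYP-D3(BJ)/def2-SVP, whatever the level of its energy; the numbers compared are electronic energies in the gas phase. The barriers at M06-2X/def2-TZVP are 12.0 kcal/mol for the cyclopentyl member and 9.0 kcal/mol for the 4-fluorophenyl member; the gap is 3.0 kcal/mol, and the lower barrier is the 4-fluorophenyl member's. For the cyclopentyl member the barrier at ωB97M-V/def2-TZVP is 13.4 kcal/mol, for the 4-fluorophenyl member it is 9.5 kcal/mol; between the two lies a gap of 3.9 kcal/mol, the 4-fluorophenyl member being the lower. Set against M06-2X/def2-TZVP, ωB97M-V/def2-TZVP moves the cyclopentyl member's barrier by +1.4 kcal/mol and the 4-fluorophenyl member's by +0.5 kcal/mol; the gap between the two, counted as the 4-fluorophenyl member's barrier less the cyclopentyl member's, changes from -3.0 kcal/mol to -3.9 kcal/mol, by 0.9 kcal/mol. With 148 pairs of 122 reactions of this class counted, by size, the median move is 1.8 kcal/mol for a barrier and 0.3 kcal/mol for a gap, and eight gaps of ten move by 0.6 kcal/mol or less; counted over the 90 pairs whose gap is called at M06-2X/def2-TZVP: the same order at ωB97M-V/def2-TZVP in 80, the other order in none, too close to call in 10; this pair is among those counted. When a further pair of the class is taken up, what the gap is at M06-2X/def2-TZVP serves as the estimate at ωB97M-V/def2-TZVP, and eight of ten stay within 0.6 kcal/mol of that; the barriers themselves move at least twice as far: 1.8 kcal/mol in the median against 0.3 kcal/mol; none of these numbers says how accurate either level is. With 0.9 kcal/mol, the move of this pair's gap lies beyond the allowance of 0.6 kcal/mol; the 4-fluorophenyl member has the lower barrier at M06-2X/def2-TZVP and at ωB97M-V/def2-TZVP alike: the order holds.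

How often such an estimate holds was counted on some computed cases of the class; for further cases it may hold less often.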